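`COC(=O)c1ccc([C:5]2=[C:1](C)[C:9](=[O:3])[C:8](=[O:10])[O:4]2)cc1`

I have to break two bonds, O4-C8 and C8-C9, and I have to make none between atoms that stand apart now. I write the reaction down: `COC(=O)c1ccc([C:5]2=[C:1](C)[C:9](=[O:3])[C:8](=[O:10])[O:4]2)cc1>>COC(=O)c1ccc([C:5]([C:1](C)=[C:9]=[O:3])=[O:4])cc1.[C-:8]#[O+:10]`. The step drawn here, read from left to right, is a loss of carbon monoxide from a furan-2,3-dione to an alpha-oxoketene.

Now I read the drawing. The reactant holds a five-membered ring. Its atoms run C5, C1, C9, C8, O4 and back to C5. C5 and C1 share the ring double bond. C1 carries a methyl group. C5 carries a benzene ring, and that ring bears a methyl ester group in the para position. C9 is a carbonyl carbon with O3. C8 is a carbonyl carbon with O10. Both bonds I have to break end on C8. With both gone, C8 keeps O10 alone, C8-O10 rises to a triple bond, and that pair is the carbon monoxide on the right.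

The other fragment is an open chain. I walk along it from O4 to O3. O4-C5 rises to a double bond, and O4 sits on C5 as a carbonyl oxygen. C1-C5 drops to a single bond. C9-C1 rises to a double bond. C9 stands between C1 and O3. C1 still carries the methyl group, and C5 still carries the benzene ring.

That settles the atoms. Now I go to the path, and I fix my terms. The level is B3LYP-D3(BJ)/def2-SVP in the gas phase and the energies are given in electronic energy, unless something else is named; a barrier is counted from the minimum at the reactant end of the path. The charges are IAO charges and the bond orders are of Wiberg's kind, in the IAO basis.

I start with the two bonds at C8, the ones I follow all the way. 25% into the stretch of the path in which the bonds change, the electronic energy at B3LYP-D3(BJ)/def2-SVP in the gas phase stands at 26.4 kcal/mol above the minimum at the reactant end of the path; O4-C8 is 1.81 Å long (bond order 0.51), C8-C9 is 1.78 Å long (0.69).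

Do the two bonds at C8 change together or one after the other? Along the path O4-C8 changes before C8-C9.

Where on the way does the transition state lie? The transition state lies at 54% of the stretch of the path in which the bonds change.

How high does it stand? The calculation gives a 35.5 kcal/mol barrier in electronic energy above the minimum at the reactant end of the path at B3LYP-D3(BJ)/def2-SVP in the gas phase. Right beside it I set a 33.0 kcal/mol barrier in electronic energy above the minimum at the reactant end of the path at ωB97M-V/def2-TZVP//B3LYP-D3(BJ)/def2-SVP in the gas phase.

How far have the bond changes come there? Judged by how far the bond changes have come at the transition state, 73% on average (under 40% early, over 60% late), the transition state is late; the per cent of the stretch says where it lies on the way, which is another measure.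

I turn to O4, C8 and C9 once more, on the other side of the transition state. 74% into the stretch of the path in which the bonds change, the electronic energy at B3LYP-D3(BJ)/def2-SVP in the gas phase stands at 34.1 kcal/mol above the minimum at the reactant end of the path; O4-C8 is 2.31 Å long (bond order 0.12), C8-C9 is 2.41 Å long (0.13).

The point at 74% of that stretch is not the path's end: its energy stands 8.8 kcal/mol above the minimum at the product end of the path. For the step as a whole, I have a reaction energy of 25.3 kcal/mol in electronic energy between the minima at the two ends of the path at B3LYP-D3(BJ)/def2-SVP in the gas phase. This step's reaction energy is better taken from ωB97M-V/def2-TZVP, which on the same geometries gives +17.0 kcal/mol.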